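Groups first, straight off the drawing: `C[C:11]1=[CH:2][C@@H:7]2[C:4](=O)[O:1][C@H:5]1[CH:6]=[C:9]2c1cccs1>>C[c:11]1[cH:2][cH:7][c:9](-c2cccs2)[cH:6][cH:5]1.O=[C:4]=[O:1]`. C9 carries the thienyl group and stands next to C7. C11 carries the methyl group and stands next to C5. C7 is bonded to the carbonyl carbon C4, and C5 is bonded to the bridge oxygen O1. The carbon ring as drawn has six members and two double bonds. Those double bonds are C2-C11 and C9-C6, and the bridge of C4 and O1 ties C7 to C5 across the ring. Two bonds break, C7-C4 and C5-O1. The bridge leaves as `O=C=O`, and what remains is `Cc1ccc(-c2cccs2)cc1`. The step drawn here, read from left to right, is a retro-Diels-Alder loss of carbon dioxide from the bicyclic adduct of a 2-pyrone and an alkyne.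

From these structures one would expect a single transition state with no intermediate, the whole path in one stage. The forecaster reasoned that the polar C5-O1 would lengthen first. The forecaster thought that the stiffer C7-C4 would follow as C4 straightened toward the linear molecule. The forecaster reasoned that the pull toward the product ring would be felt as soon as the bridge began to lift, so the transition state should lie early. The forecaster judged the methyl and thienyl groups to be peripheral and guessed a single value for the barrier.

The level is B3LYP-D3(BJ)/def2-SVP in the gas phase and the energies are given in electronic energy, unless something else is named; a barrier is counted from the minimum at the reactant end of the path. By bond order is meant the Wiberg bond order in the IAO basis, by charge the IAO charge.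

Watch the two links of the bridge, C7-C4 and C5-O1: in the calculation, at 3% of the stretch of the path in which the bonds change the electronic energy at B3LYP-D3(BJ)/def2-SVP in the gas phase is 4.5 kcal/mol above the minimum at the reactant end of the path, with C7-C4 at 1.56 Å (bond order 0.88), C5-O1 at 1.59 Å (0.80).

Where does the transition state lie? The transition state lies at 35% of the stretch of the path in which the bonds change. For the climb to that saddle point, the calculation gives a 19.4 kcal/mol barrier in electronic energy above the minimum at the reactant end of the path at ωB97M-V/def2-TZVP//B3LYP-D3(BJ)/def2-SVP in the gas phase. The path's own value is a 14.4 kcal/mol barrier in electronic energy above the minimum at the reactant end of the path at B3LYP-D3(BJ)/def2-SVP in the gas phase. The blind forecast of 24.0 kcal/mol for the barrier in electronic energy above the minimum at the reactant end of the path at B3LYP-D3(BJ)/def2-SVP in the gas phase came out 9.6 kcal/mol too high.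

Do C5-O1 and C7-C4 change together or one after the other? The blind forecast that C5-O1 would change before C7-C4 along the path holds: along the path C7-C4 lags behind C5-O1. In numbers, C5-O1 reaches half of its change at 34% of the stretch of the path in which the bonds change, and C7-C4 reaches half of its change at 54% of that stretch.

The blind forecast that the transition state would be early holds: the two breaking bonds have made 38% of their change in bond order at the transition state, on average: by that measure (under 40% early, over 60% late) it is early; where it lies on the way, in per cent of the stretch, is another measure.

As for the profile as a whole, the blind forecast that the path would run in one stage holds: the path runs in one stage.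

Now C7-C4 and C5-O1 once more, at the close of the stretch: at 100% of the stretch of the path in which the bonds change the electronic energy at B3LYP-D3(BJ)/def2-SVP in the gas phase is 24.7 kcal/mol below the minimum at the reactant end of the path, with C7-C4 at 2.37 Å (bond order 0.08), C5-O1 at 2.43 Å (0.02). At 100% of that stretch the path is not yet at its end: the energy there lies 24.9 kcal/mol above the minimum at the product end of the path. The step has a reaction energy of -49.6 kcal/mol in electronic energy between the minima at the two ends of the path at B3LYP-D3(BJ)/def2-SVP in the gas phase.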